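`[H]/N=[C:3](/[C-:2]=[O+:4]\[H])\[CH:7]=C/C`

An imine group and a propenyl group sit on C3, and next to it stands C2, a carbon with a formal negative charge bonded to oxygen, in the step `[H]/N=[C:3](/[C-:2]=[O+:4]\[H])\[CH:7]=C/C>>C/C=[CH:7]\[C:2]([OH:4])=[C:3]=N`. The steps classed with this one are steps that start from one molecule, taken from a public data set and computed anew; they share one pattern of bonds with it: a carbon-carbon bond forms, a carbon-carbon bond breaks, a carbon-carbon single bond becomes a double bond and a carbon-oxygen double bond becomes a single bond. Membership goes by the changing bonds and by which of them share an atom, not by what else the molecule bears; the largest member has 10 non-hydrogen atoms. The imine nitrogen of the reactant carries one hydrogen and a double bond to C3. C7 is the propenyl carbon attached to C3; it bears one hydrogen and a double bond to a carbon that carries a methyl group. C2 has two neighbours, C3 and O4, and bears no hydrogen. O4 carries the formal positive charge and one hydrogen, and it shares a double bond with C2. The molecule as a whole is neutral. The propenyl group exchanges its point of attachment at C3 for one at C2: C2-C7 forms and C7-C3 breaks. In the same step, C2-O4 drops to a single bond and C2-C3 rises to a double bond. At the saddle point, C2, C3 and C7 form a three-membered ring, with O4 outside it. New in the product is the cumulated pair of double bonds of a ketenimine, running from C2 through C3 to the nitrogen. The two formal charges have disappeared, C3 is bonded to C2 and the nitrogen alone, and C2 now bears a hydroxy group and the propenyl group. The two barriers are taken from the minimum at the reactant end of the path; one level serves throughout, B3LYP-D3(BJ)/def2-SVP in the gas phase, for geometries and harmonic frequencies too; in this class one molecule passes through the saddle point. At absolute zero the vibrations still hold energy, the zero-point energy; its change up to the saddle point corrects the electronic barrier. For this step the calculation gives 28.0 kcal/mol in electronic energy and 26.3 kcal/mol with zero-point energy: its correction is -1.7 kcal/mol. Over 46 counted steps of the class: a median correction of -1.1 kcal/mol, -1.9 kcal/mol to -0.7 kcal/mol for four in five; this step's correction lies inside that range. An estimate for a further step of the class: its electronic barrier with 1.1 kcal/mol taken off, give or take 0.8 kcal/mol; at least four counted steps in five bear that out. Here: 26.9 kcal/mol with the median correction, 26.3 kcal/mol by the calculation: 0.6 kcal/mol apart, inside the margin.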